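The forecaster had before it only the two drawn structures, the list of bonds that change, the shape of the path asked about and the method; no energy, no distance and no bond order was available to it. The reactant is `CCC(=O)/[CH:8]=[CH:4]/[CH2:5][O:2][CH:9]=[CH2:7]`, the product `CCC(=O)[C@@H:8]([CH2:7][CH:9]=[O:2])[CH:4]=[CH2:5]`. In the reactant the oxygen O2 links a vinyl group, made of C9 and C7, to the methylene carbon C5. C5 is bonded to C4, and C4 is doubly bonded to C8, which carries the propanoyl group. In the product C8 is bonded to C7, C9 is the carbon of an aldehyde group, and C4 and C5 make up a terminal vinyl group. The atoms C7, C9, O2, C5, C4 and C8 close a ring of six atoms at the transition state, in the boat shape, with the propanoyl carbonyl group s-cis to the C4-C8 double bond. Within that ring C7-C8 forms and O2-C5 breaks.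

For the barrier, the forecaster reasoned from the chair path of an unsubstituted allyl vinyl ether. It expected a boat to lie above that reference, because eclipsing and repulsion between the two developing unsaturated fragments should cost energy. The forecaster thought that the acyl group on C8 would make this carbon electrophilic (a mistake, since the electrophilic alkene carbon of an enone is the β carbon, here C4) and would give back a part of that cost. For the geometry, the forecaster argued that the carbon-oxygen bond is the weaker and more polar of the two, so that bond breaking should run somewhat in front of bond making. It therefore expected a long C7-C8 contact and a stretched O2-C5 bond. The forecaster judged both distances to be roughly midway between bonded and separated, and it concluded that the transition state would be central.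

The optimised saddle point is characterised by a single imaginary frequency of 386i cm-1. The carbon-oxygen bond of the ring has an O2-C5 distance of 1.42 Å at the reactant end of the path, and the calculation finds an O2-C5 distance of 2.01 Å at the transition state. On this distance, the forecast of 1.95 Å for O2-C5 is 0.06 Å shorter than the calculated value and counts as a hit. The new carbon-carbon contact shows a C7-C8 distance of 2.46 Å, against a C7-C8 distance of 1.54 Å at the product end of the path. The blind forecast of 2.25 Å for C7-C8 at the transition state is 0.21 Å shorter than the calculated value.

How far has each bond come at this point? A convention is needed here: bond orders are Wiberg bond orders in the IAO basis and charges are IAO charges, at B3LYP-D3(BJ)/def2-SVP. The saddle point has O2-C5 with a bond order of 0.36 at the transition state and C7-C8 with a bond order of 0.26. Expressed as progress, O2-C5 stands at 62% of its change in bond order, while C7-C8 stands at 27% of its change in bond order. The four bonds of the ring that only change their order are C9-O2 with a bond order of 1.44, C5-C4 with a bond order of 1.43 and C7-C9 with a bond order of 1.50, along with C4-C8 with a bond order of 1.48. On average the two forming and breaking bonds stand at 44% of their change in bond order. As to the position of the saddle point along the path, the blind forecast that the transition state would be central holds: this is a central transition state.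

The energies remain, and their convention is this: unless something else is named, an energy here is a free energy (harmonic, 1 M) at PBE0-D3(BJ)/def2-TZVP on geometries from B3LYP-D3(BJ)/def2-SVP in the gas phase, and a barrier is counted from the minimum at the reactant end of the path. The two ends of the path are separated by a reaction energy of -15.3 kcal/mol in free energy (harmonic, 1 M) between the minima at the two ends of the path at PBE0-D3(BJ)/def2-TZVP//B3LYP-D3(BJ)/def2-SVP in the gas phase. The climb to the boat saddle point comes out as a 32.7 kcal/mol barrier in free energy (harmonic, 1 M) above the minimum at the reactant end of the path at PBE0-D3(BJ)/def2-TZVP//B3LYP-D3(BJ)/def2-SVP in the gas phase. Regarding this height, the blind forecast of 34.0 kcal/mol for the barrier in free energy (harmonic, 1 M) above the minimum at the reactant end of the path at PBE0-D3(BJ)/def2-TZVP//B3LYP-D3(BJ)/def2-SVP in the gas phase lies 1.3 kcal/mol over the calculated value and counts as a hit.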